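The phenyl member: `c1ccc([CH2:1]/[CH:9]=[CH:5]\[CH:7]=[CH2:4])cc1>>c1ccc(/[CH:1]=[CH:9]/[CH:5]=[CH:7]\[CH3:4])cc1`

The trimethylsilyl member: `C[Si](C)(C)[CH2:1]/[CH:9]=[CH:5]\[CH:7]=[CH2:4]>>C[Si](C)(C)/[CH:1]=[CH:9]/[CH:5]=[CH:7]\[CH3:4]`

The pair shown is made of two reactions of a single class: from left to right as drawn, a [1,5]-sigmatropic hydrogen shift each time.

Same in both the phenyl member and the trimethylsilyl member: an open chain of five carbons, running C1, C9, C5, C7, C4, with the former H1 as the atom that changes partner. On each left-hand side stands an open-chain diene with a methylene end at C4, and C1 is a saturated carbon that carries H1. On each right-hand side stands another open-chain diene, this one with a methyl end at C4, and C1 is now an alkene carbon. The right-hand side has H1-C4, a bond the left-hand side lacks, and H1-C1 is gone. C1-C9 rises to a double bond, and so does C5-C7. C9-C5 drops to a single bond, and so does C7-C4. The one group changed is the one on C1: a phenyl ring, bonded through a ring carbon, in the phenyl member, and a trimethylsilyl group, bonded through silicon, in the trimethylsilyl member. On both sides it sits directly on C1, an atom whose bonds change. C4, at the other end of the chain, carries hydrogens alone.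

Lower means more negative or less positive, and a lower member is named only where the two differ by more than 1.0 kcal/mol; the reaction energies compared come from the single level B3LYP-D3(BJ)/def2-SVP, for the gas phase; for both members the reaction energy is taken between the reactant and the product, each at its lowest located minimum, right-hand side less left-hand side; reactants and products keep the structures optimised at B3LYP-D3(BJ)/def2-SVP, where their harmonic frequencies are computed as well; the zero-point-corrected energy of a molecule is its electronic energy together with what its harmonic vibrations hold at absolute zero.

In electronic energy the phenyl member shows a reaction energy of -7.4 kcal/mol, the trimethylsilyl member one of -0.6 kcal/mol; the two differ by 6.8 kcal/mol, with the phenyl member the lower.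

In the zero-point-corrected energy the reaction energy of the phenyl member is -7.6 kcal/mol and that of the trimethylsilyl member -0.7 kcal/mol: the phenyl member is lower in reaction energy by 6.9 kcal/mol.

The difference, the trimethylsilyl member's reaction energy less the phenyl member's, is itself a reaction energy: that of a formal exchange, the trimethylsilyl member's reaction run forwards and the phenyl member's run backwards.

The step from electronic energy to the zero-point-corrected energy changes the reaction energy of the phenyl member by -0.2 kcal/mol and that of the trimethylsilyl member by -0.1 kcal/mol; with its sign, the difference is +6.8 kcal/mol before and +6.9 kcal/mol after the change, 0.1 kcal/mol apart.

For 146 pairs from 105 reactions of the class, this change of the kind of energy shifts a reaction energy by 0.2 kcal/mol and the difference within a pair by 0.1 kcal/mol, median sizes; in eight pairs out of ten the difference changes by at most 0.2 kcal/mol; for the 81 pairs that can be ranked in electronic energy, the ranking in the zero-point-corrected energy is the same in 74, reversed in none and too close to call in 7; that count includes this pair.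

On a further pair from this class, estimate the difference in the zero-point-corrected energy by the one in electronic energy; eight times out of ten the two lie within 0.2 kcal/mol; the ranking is kept in 74 of 81 ranked pairs; the 0.1 kcal/mol of a difference compares with 0.2 kcal/mol for a reaction energy on its own: at least double; what is measured is the change of the kind of energy, not the error of the harmonic treatment.

This pair's own difference changes by 0.1 kcal/mol between the two settings, within the rule's 0.2 kcal/mol; the phenyl member stays the lower member, in electronic energy and in the zero-point-corrected energy.

How often such an estimate holds was counted on some computed cases of the class; for further cases it may hold less often.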